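`C[C:3](C)=[S+:1][O-:2].C[C:6]#[C:5]c1cccnc1`

Two methyl groups sit on C3 of `C[C:3](C)=[S+:1][O-:2]`, and that carbon is doubly bonded to S1, which carries O2. As drawn, S1 bears a formal positive charge and O2 a formal negative one, so C3, S1 and O2 make up a three-atom chain with a carbon at one end and an oxygen at the other. The second partner, `C[C:6]#[C:5]c1cccnc1`, is an alkyne with a methyl group on C6 and a six-membered ring with one nitrogen atom on C5. That ring is attached through a carbon separated from the ring nitrogen by one further ring carbon, so the nitrogen stands three bonds from C5. C3, C5 and C6 all carry no hydrogen.

Which end of the chain meets which alkyne carbon? The product `C[C:3]1(C)[S:1][O:2][C:5](c2cccnc2)=[C:6]1C` has O2 joined to C5, the carbon with the nitrogen-bearing ring, and C3 joined to C6, the carbon with the methyl group. Two bonds therefore form, C3-C6 and O2-C5. Read around the product, the ring runs C3, S1, O2, C5, C6 and back to C3, a ring of five atoms. C3 keeps its two methyl groups and is now a saturated ring carbon bonded to S1 and C6. S1 has two single bonds, to C3 and to O2, and the formal charges of the reactant are absent from the product as drawn. C5 and C6 remain joined by a multiple bond, now a double bond within the ring, and each keeps its substituent. The nitrogen-bearing ring and the three methyl groups stand outside the bond changes. At the saddle point between the two ends of the step, the reacting atoms form a ring of five atoms.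

Energies are electronic, at B3LYP-D3(BJ)/def2-SVP; the barrier is counted from the complex of the two partners; each number in a solvent rests on single points at the gas-phase geometries and is set against the gas phase; 0.5 kcal/mol or less counts as about the same. The calculation finds a barrier of 25.1 kcal/mol in the gas phase. In acetonitrile the conductor-like model raises the barrier by 1.6 kcal/mol and SMD raises it by 1.4 kcal/mol. In toluene the conductor-like model raises the barrier by 0.9 kcal/mol and SMD raises it by 0.8 kcal/mol. Acetonitrile leaves the barrier 0.7 kcal/mol above where toluene leaves it, both in the conductor-like model. The charges are IAO charges. The labelled atoms are C3, S1 and O2 of the three-atom chain and C5 and C6 of the alkyne; at them C3-C6 and O2-C5 form, C3-S1 drops to a single bond, and C6-C5 drops to a double bond. Signs aside, the labelled atoms bear 0.37 e less charge at the transition state than at the reactant end of the path. In every 100 steps computed alike whose labelled atoms bear over 0.10 e less charge, signs aside, at the transition state, acetonitrile in the conductor-like model lowers the barrier in 31, raises it in 33 and leaves it about the same in 36: this step belongs to the 33 with the higher barrier; in SMD acetonitrile raises this step's barrier. The def2-SVP basis is too small for the bonds of oxidised sulfur. B3LYP-D3(BJ)/def2-SVP puts this step's gas-phase barrier too low: on the same geometries ωB97M-V/def2-TZVP gives 32.2 kcal/mol.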